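The bonds to be made and broken are read off the reaction `O=[S@:2]1[CH2:8][CH:6]=[CH:1][C@H:7](c2ccc(Br)cc2)[O:3]1>>O=[S:2]=[O:3].Brc1ccc(/[CH:7]=[CH:1]\[CH:6]=[CH2:8])cc1`. The step drawn here, read from left to right, is a retro-hetero-Diels-Alder loss of sulfur dioxide from a sultine to a diene. The reactant, `O=[S@:2]1[CH2:8][CH:6]=[CH:1][C@H:7](c2ccc(Br)cc2)[O:3]1`, is a six-membered ring built from S2, C8, C6, C1, C7 and O3. S2 is a drawn stereocentre: it carries an exocyclic oxide oxygen and is bonded to the methylene carbon C8 and to the ring oxygen O3. C8 is attached to C6, C6 and C1 share the one carbon-carbon double bond of the ring, and C1 is attached to C7. C7, the second drawn stereocentre, bears one hydrogen and a para-bromophenyl group, and O3 links it to S2. The exocyclic oxide oxygen stands on none of the bonds that change. Two bonds break: C8-S2 and C7-O3. The remaining four changes are changes of bond order. C8-C6 rises to a double bond, C1-C7 rises to a double bond, O3-S2 rises to a double bond, and C6-C1 drops to a single bond. At the saddle point the reacting atoms form a ring of six atoms, and the shape of the transition state is endo. One molecule of the product side is `O=[S:2]=[O:3]`, in which S2 bears two oxygens and no carbon. The other is the diene `[CH2:8]=[CH:6]/[CH:1]=[CH:7]\c1ccc(Br)cc1`, an open chain with a terminal methylene at C8 and the para-bromophenyl group on C7, drawn cis to C6 across the new C1-C7 double bond. The geometries come from B3LYP-D3(BJ)/def2-SVP; the barriers, electronic energies in the gas phase, count from the reactant at its lowest located minimum. The barrier of this step: 22.0 kcal/mol at B3LYP/def2-SVP; 20.0 kcal/mol at B3LYP-D3(BJ)/def2-SVP; the move, -2.0 kcal/mol. Its class, 78 steps computed alike, has a median of -0.6 kcal/mol for that change, with eight of ten from -2.1 kcal/mol to +0.3 kcal/mol: this step lies inside that span. In eight of ten or more of these steps the class's median, added to the barrier at B3LYP/def2-SVP, gave the barrier at B3LYP-D3(BJ)/def2-SVP to within 1.5 kcal/mol: on a next step of the class computed alike allow for that much. For this step the sum is 21.4 kcal/mol and the barrier at B3LYP-D3(BJ)/def2-SVP 20.0 kcal/mol: 1.4 kcal/mol apart, within the allowance.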